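Which bonds have to be made and broken in `C[S@:9](=[N:2]S(=O)(=O)CC#N)[C:8](C)(C)[CH3:3]>>C[S:9][NH:2]S(=O)(=O)CC#N.C[C:8](C)=[CH2:3]`? H3-N2 forms, while H3-C3 and C8-S9 break. As drawn, from left to right, this step is a syn elimination of a sulfilimine over five centres, the nitrogen taking the beta hydrogen, giving an alkene and a sulfenamide.

What is the reactant? `C[S@:9](=[N:2]S(=O)(=O)CC#N)[C:8](C)(C)[CH3:3]` is the sulfilimine. S9 is drawn as a stereocentre with three neighbours: a methyl group, N2 through a double bond, and C8 of a tert-butyl group. C8 bears two methyl groups and the methyl carbon C3, which holds H3. N2 carries a sulfonyl group. The sulfonyl sulfur bears two oxygens and a cyanomethyl group, a methylene carbon joined to the cyano group.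

What are the products? `C[S:9][NH:2]S(=O)(=O)CC#N` is the sulfenamide. Its S9 has two neighbours, the methyl carbon and N2, and the bond between sulfur and nitrogen is drawn single. N2 now holds the former H3 beside the sulfonyl group. `C[C:8](C)=[CH2:3]` is the alkene, in which C3-C8 rises to a double bond and C8 has three carbon neighbours.

Where are formal charges drawn? None of the three molecules carries one.

Every barrier here is an electronic energy at B3LYP-D3(BJ)/def2-SVP; a barrier is counted from the reactant at its lowest located minimum; nothing was optimised in a solvent model: the gas-phase geometries are kept, and the energy in such a model is computed on them as they are.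

In the gas phase this step's barrier is 21.8 kcal/mol; in a conductor-like polarizable continuum model of toluene it is 22.3 kcal/mol; that makes a shift of +0.5 kcal/mol.

Taking the 75 counted steps of the class together, the shift of the barrier has +1.7 kcal/mol as its median and +0.7 kcal/mol to +2.5 kcal/mol as the span of eight in ten; this step belongs to those counted and lies below that span.

Turning to a further step of this class, its barrier in the gas phase plus 1.7 kcal/mol stands for the one in the conductor-like model of toluene, the margin being 1.0 kcal/mol, the farthest that the span runs from its median; the margin tells how well the one medium's barrier can stand in for the other's, nothing on the continuum model's accuracy; more than half of the median shift is margin here (1.0 kcal/mol of 1.7 kcal/mol): the direction carries to a further step, the size much less so.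

For the step at hand, 21.8 kcal/mol plus 1.7 kcal/mol gives 23.5 kcal/mol, and the calculation in the conductor-like model of toluene has 22.3 kcal/mol; the gap, 1.2 kcal/mol, lies outside the margin; without the 1.7 kcal/mol of the rule the gap is 0.5 kcal/mol, the smaller of the two: here the 1.7 kcal/mol takes the estimate further off. On the same geometries the more reliable ωB97M-V/def2-TZVP gives this step a gas-phase barrier of 33.4 kcal/mol.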